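`COC(=O)[C:9](C#N)=[N+:2]=[N-:3].CS[CH:6]=[CH2:5]`

Two bonds have to be made: C9-C6 forms between the diazo carbon and the substituted alkene carbon, and N3-C5 forms between the terminal nitrogen and the methylene end. No bond is broken outright. The reactants are `COC(=O)[C:9](C#N)=[N+:2]=[N-:3]` and `CS[CH:6]=[CH2:5]`. In the diazo compound, C9 carries a methyl ester group and a cyano group and is drawn with a double bond to N2, which bears the formal positive charge, while N3 bears the formal negative charge. In the alkene, C6 carries the methylthio group and C5 is an unsubstituted methylene carbon. As the new bonds close, C9-N2 drops to a single bond and C6-C5 drops to a single bond, which leaves the product `COC(=O)[C@@:9]1(C#N)[N:2]=[N:3][CH2:5][C@@H:6]1SC`, a ring of five atoms as drawn, with C9 and C6 as neighbouring stereocentres. At the saddle point the reacting atoms C9, N2, N3, C5 and C6 form a ring of five atoms, and the ester carbonyl group is s-trans to the reacting C9-N2 double bond.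

How high does this saddle point lie, and how does the answer depend on the level chosen for the energy? A convention is needed at this point: the level is B3LYP-D3(BJ)/def2-SVP in the gas phase and the energies are given in electronic energy, unless something else is named; a barrier is counted from the separated molecules. The saddle point and the minima on both sides were optimised at that level, and every other level enters as a single point on those structures. For the geometry's own level the calculation gives a 12.5 kcal/mol barrier in electronic energy above the separated molecules at B3LYP-D3(BJ)/def2-SVP in the gas phase. The ring closure comes with a reaction energy of -23.7 kcal/mol in electronic energy between the separate, relaxed molecules of the two sides at B3LYP-D3(BJ)/def2-SVP in the gas phase.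

What does a related level with another basis set give? The result is a 20.6 kcal/mol barrier in electronic energy above the separated molecules at B3LYP/6-31G(d)//B3LYP-D3(BJ)/def2-SVP in the gas phase. Set against the starting value, going from B3LYP-D3(BJ)/def2-SVP to B3LYP/6-31G(d)//B3LYP-D3(BJ)/def2-SVP, in electronic energy in the gas phase, raises the barrier, counted from the separated molecules, by 8.1 kcal/mol. The product side appears here with a reaction energy of -17.3 kcal/mol in electronic energy between the separate, relaxed molecules of the two sides at B3LYP/6-31G(d)//B3LYP-D3(BJ)/def2-SVP in the gas phase.

Next comes the level that keeps the basis set of the geometry. It yields a 12.2 kcal/mol barrier in electronic energy above the separated molecules at PBE0-D3(BJ)/def2-SVP//B3LYP-D3(BJ)/def2-SVP in the gas phase, and going from B3LYP-D3(BJ)/def2-SVP to PBE0-D3(BJ)/def2-SVP//B3LYP-D3(BJ)/def2-SVP, in electronic energy in the gas phase, moves the barrier, counted from the separated molecules, by 0.3 kcal/mol, which counts as about the same. Its energy balance is a reaction energy of -31.2 kcal/mol in electronic energy between the separate, relaxed molecules of the two sides at PBE0-D3(BJ)/def2-SVP//B3LYP-D3(BJ)/def2-SVP in the gas phase.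

Two levels remain. One of them returns a 16.2 kcal/mol barrier in electronic energy above the separated molecules at M06-2X/6-31G(d)//B3LYP-D3(BJ)/def2-SVP in the gas phase, beside a reaction energy of -32.6 kcal/mol in electronic energy between the separate, relaxed molecules of the two sides at M06-2X/6-31G(d)//B3LYP-D3(BJ)/def2-SVP in the gas phase. In this case going from B3LYP-D3(BJ)/def2-SVP to M06-2X/6-31G(d)//B3LYP-D3(BJ)/def2-SVP, in electronic energy in the gas phase, raises the barrier, counted from the separated molecules, by 3.7 kcal/mol. The other one assigns to the step a 19.3 kcal/mol barrier in electronic energy above the separated molecules at ωB97X-D/6-311+G(d,p)//B3LYP-D3(BJ)/def2-SVP in the gas phase, beside a reaction energy of -27.8 kcal/mol in electronic energy between the separate, relaxed molecules of the two sides at ωB97X-D/6-311+G(d,p)//B3LYP-D3(BJ)/def2-SVP in the gas phase. For this closing entry, going from B3LYP-D3(BJ)/def2-SVP to ωB97X-D/6-311+G(d,p)//B3LYP-D3(BJ)/def2-SVP, in electronic energy in the gas phase, raises the barrier, counted from the separated molecules, by 6.8 kcal/mol.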